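I start with the two molecules as drawn. The first is `CC(=O)[CH:2]=[N+:9]=[N-:3]`. C2 carries one hydrogen and an acetyl group. C2 is bonded to N9, and N9 is bonded to the end nitrogen N3. The second is `CC(C)(C)OC[C:8]#[CH:6]`. C6 is the open end of the triple bond and carries one hydrogen. C8 carries a methylene group, and that leads through an oxygen to a tert-butyl group.

So each molecule has two ends, and they can meet in two ways. I write down the first way, the substituted carbon at carbon path: `CC(=O)[CH:2]=[N+:9]=[N-:3].CC(C)(C)OC[C:8]#[CH:6]>>CC(=O)[C@H:2]1[N:9]=[N:3][CH:6]=[C:8]1COC(C)(C)C`. Here C2-C8 forms and N3-C6 forms. I write down the second way, the substituted carbon at nitrogen path: `CC(=O)[CH:2]=[N+:9]=[N-:3].CC(C)(C)OC[C:8]#[CH:6]>>CC(=O)[C@H:2]1[N:9]=[N:3][C:8](COC(C)(C)C)=[CH:6]1`. Here C2-C6 forms and N3-C8 forms. Two bonds form on either path, and a ring of five atoms closes. The triple bond between C6 and C8 becomes a ring double bond. C2-N9 drops to a single bond. The products differ in one place. In `CC(=O)[C@H:2]1[N:9]=[N:3][CH:6]=[C:8]1COC(C)(C)C` the carbon with the ether arm is bonded to C2. In `CC(=O)[C@@H:2]1[CH:6]=[C:8](COC(C)(C)C)[N:3]=[N:9]1` the same carbon is bonded to N3.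

Which way should it go? The forecaster reasoned that C2 would be the nucleophilic end and N3 the electrophilic end. The forecaster reasoned that the alkyl arm would raise the electron density on C6. It argued that C2 should therefore pair with C6, and that N3 should pair with C8, but that inference is mistaken, since polarity matching pairs an electron-rich carbon with the electrophilic end, not the nucleophilic one. It also argued that the acetyl group and the ether arm would press against each other if C2 met C8. The forecaster expected that the substituted carbon at nitrogen path would have the lower barrier.

Here the level is ωB97M-V/def2-TZVP//B3LYP-D3(BJ)/def2-SVP in the gas phase, energies are told in electronic energy and a barrier is measured from the separated molecules, save where something else is named. On the two barriers, the blind forecast that the substituted carbon at nitrogen path would have the lower barrier does not hold: the barrier in electronic energy above the separated molecules at ωB97M-V/def2-TZVP//B3LYP-D3(BJ)/def2-SVP in the gas phase on the substituted carbon at nitrogen path, 16.4 kcal/mol, and that on the substituted carbon at carbon path, 16.4 kcal/mol, are about the same.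

I go to the transition states now. Each has a ring of five reacting atoms, and the acetyl group is s-trans in each. The bond orders are of Wiberg's kind, in the IAO basis and the charges are IAO charges, at B3LYP-D3(BJ)/def2-SVP.

I take the substituted carbon at carbon path and follow its two new bonds. C2-C8 has covered 28% of the way to its product bond order at the transition state of the substituted carbon at carbon path, and N3-C6 has covered 29% of the way to its product bond order. At the transition state of the substituted carbon at carbon path, N3-C6 and C2-C8 are about equally far along.

I do the same for the other path. C2-C6 has covered 31% of the way to its product bond order at the transition state of the substituted carbon at nitrogen path, and N3-C8 has covered 24% of the way to its product bond order.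

Where do these saddle points lie on their paths? The transition state is early in both paths.

I set the two barriers side by side. In the calculation, the barrier in electronic energy above the separated molecules at ωB97M-V/def2-TZVP//B3LYP-D3(BJ)/def2-SVP in the gas phase of the substituted carbon at carbon path and that of the substituted carbon at nitrogen path lie 0.0 kcal/mol apart, which counts as about the same. Can I name one path from that? The substituted carbon at carbon path and the substituted carbon at nitrogen path lie too close to name a winner.

Next I compare the atoms, beginning with the carbon that carries the acetyl group. The charge on C2 at the transition state of the substituted carbon at nitrogen path, -0.16 e, and that at the transition state of the substituted carbon at carbon path, -0.18 e, are about the same.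

I move on to the other reacting atoms. The calculation has N3 with a charge of -0.06 e at the transition state of the substituted carbon at carbon path, C8 with a charge of -0.05 e and C6 with a charge of -0.24 e. The partner saddle point has N3 with a charge of -0.08 e at the transition state of the substituted carbon at nitrogen path, C6 with a charge of -0.24 e and C8 with a charge of -0.07 e.

Now I go to the two closed rings. The reaction energy in electronic energy between the separate, relaxed molecules of the two sides at ωB97M-V/def2-TZVP//B3LYP-D3(BJ)/def2-SVP in the gas phase on the substituted carbon at carbon path, -52.6 kcal/mol, is lower than that on the substituted carbon at nitrogen path, -51.3 kcal/mol.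

One pair of barriers remains, and I close on it. The barrier in electronic energy above the separated molecules at B3LYP-D3(BJ)/def2-SVP in the gas phase on the substituted carbon at carbon path, 11.8 kcal/mol, is lower than that on the substituted carbon at nitrogen path, 12.9 kcal/mol.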